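Question: for the reaction `c1ccc([N-:6][N+:2]#[CH:1])cc1.COCC[C:4]#[CH:3]>>COCC[c:4]1[n:6](-c2ccccc2)[n:2][cH:1][cH:3]1`, follow the path from the reactant end to the product end, and state where the transition state lies, how high the barrier is and how the new bonds change along the way.

Answer: Two bonds have to be made, C1-C3 forms and N6-C4 forms, and no bond is drawn as breaking: every atom joined to a neighbour on the left stays joined to that neighbour on the right. In `c1ccc([N-:6][N+:2]#[CH:1])cc1` the reacting atoms run from C1, which carries one hydrogen, through N2 to N6, and N6 carries the phenyl ring. N2 bears the formal positive charge and N6 the formal negative charge. C1-N2 is drawn as a triple bond. In `COCC[C:4]#[CH:3]` the triple bond C3-C4 joins the terminal carbon C3, with its hydrogen, to C4, which carries the methoxyethyl chain. The new bonds link the ends of these two units, C1 to C3 and N6 to C4. The product `COCC[c:4]1[cH:3][cH:1][n:2][n:6]1-c1ccccc1` has a five-membered ring. That ring runs from N6 through N2, C1, C3 and C4 and back to N6, with the phenyl ring still on N6 and the chain still on C4. C1-N2 and C3-C4, both triple on the left, are ring bonds on the right.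

The step drawn here, read from left to right, is a 1,3-dipolar cycloaddition of a nitrile imine to an alkyne.

For what comes next, the setting, unless another is named: electronic energy, B3LYP-D3(BJ)/def2-SVP, the gas phase, with a barrier measured from the complex of the two partners. The charges are IAO charges and the bond orders are of Wiberg's kind, in the IAO basis.

Where does the transition state lie? The transition state lies at 16% of the stretch of the path in which the bonds change. Look at C1-C3 and N6-C4 there: 16% of the way along the stretch of the path in which the bonds change, the electronic energy at B3LYP-D3(BJ)/def2-SVP in the gas phase lies 10.3 kcal/mol above the complex of the two partners; C1-C3 measures 2.26 Å (bond order 0.25), N6-C4 measures 2.62 Å (0.14). The barrier of the step comes out as a 10.3 kcal/mol barrier in electronic energy above the complex of the two partners at B3LYP-D3(BJ)/def2-SVP in the gas phase. Beside it stands a 13.1 kcal/mol barrier in electronic energy above the complex of the two partners at ωB97M-V/def2-TZVP//B3LYP-D3(BJ)/def2-SVP in the gas phase.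

How far have the forming bonds changed at the transition state? At the transition state the two forming bonds stand, on average, at 15% of their change in bond order; under 40% counts as early and over 60% as late, so it is early; the per cent of the stretch measures something else, the place on the way.

Do C1-C3 and N6-C4 change together or one after the other? Along the path C1-C3 changes before N6-C4. Placed on the path, C1-C3 is half changed at 36% of the stretch of the path in which the bonds change, and N6-C4 is half changed at 60% of that stretch. The path runs in one stage.

Then look again at C1-C3 and N6-C4: 97% of the way along the stretch of the path in which the bonds change, the electronic energy at B3LYP-D3(BJ)/def2-SVP in the gas phase lies 84.6 kcal/mol below the complex of the two partners; C1-C3 measures 1.43 Å (bond order 1.26), N6-C4 measures 1.51 Å (1.12). From the point at 97% of that stretch the energy has 15.5 kcal/mol yet to fall to the minimum at the product end of the path. The calculation gives a -100.1 kcal/mol reaction energy in electronic energy between the minima at the two ends of the path at B3LYP-D3(BJ)/def2-SVP in the gas phase.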